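Notes to self on the ring opening of `O[C@@]12CO[C@@H]1C2` to `C[C@@]1(O)[C-]=[O+]C1`; with labels the step is `O[C@@]12C[O:7][C@@H:6]1[CH2:8]2>>O[C@@]1([CH3:8])C[O+:7]=[C-:6]1`.

Start with what sits around the reacting atoms. C6 carries H6 and is bonded to the ring oxygen O7 and to the methylene carbon C8. Both C6 and C8 are also bonded to the quaternary carbon that bears the hydroxyl group, so these three carbons make a three-membered ring. That ring shares an edge with the four-membered ring that holds O7. In the product the four-membered ring is still there. C8 has turned into a methyl group on the carbinol carbon, and C6 is drawn with a negative formal charge next to a positive O7.

The bonds as drawn: C8-C6 breaks, C6-H6 breaks, and C8-H6 forms. The three reacting atoms H6, C6 and C8 form a ring of three atoms at the transition state.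

What would one guess from the structures alone? The forecaster expected the carbon-carbon bond to stretch at the start and H6 to cross only afterwards. It reasoned, mistakenly, that the hydrogen must leave its origin before it can bond at the new site (in fact a migrating hydrogen can be partly bonded to both carbons at once), and concluded that C6-H6 should change before C8-H6. The forecaster pictured a cleavage stage and then a migration stage over one saddle. The forecaster thought that the product would be an unstable species, so the transition state should lie late. For the barrier, the forecaster argued that the release from opening the cage should be weighed against the cost of the divalent carbon.

Conventions before any number: the level is B3LYP-D3(BJ)/def2-SVP in the gas phase and the energies are given in electronic energy, unless something else is named; a barrier is counted from the minimum at the reactant end of the path. Also, bond orders are Wiberg bond orders in the IAO basis and charges are IAO charges.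

Now along the path. At the start of the stretch the thing to look at is where H6 stands relative to C8 and how long the ring bond is: 2% into the stretch of the path in which the bonds change, the electronic energy at B3LYP-D3(BJ)/def2-SVP in the gas phase stands at 21.2 kcal/mol above the minimum at the reactant end of the path; C8-H6 is 2.25 Å long (bond order 0.00), C6-H6 is 1.09 Å long (0.93), C8-C6 is 1.81 Å long (0.81).

Next question: where is the top, and how high? In the calculation the transition state lies at 46% of the stretch of the path in which the bonds change. The climb comes out as a 54.5 kcal/mol barrier in electronic energy above the minimum at the reactant end of the path at B3LYP-D3(BJ)/def2-SVP in the gas phase. On the same geometries the calculation gives a 53.6 kcal/mol barrier in electronic energy above the minimum at the reactant end of the path at ωB97M-V/def2-TZVP//B3LYP-D3(BJ)/def2-SVP in the gas phase. On the height, the blind forecast of 48.0 kcal/mol for the barrier in electronic energy above the minimum at the reactant end of the path at B3LYP-D3(BJ)/def2-SVP in the gas phase came out 6.5 kcal/mol too low. On where the top lies, the blind forecast that the transition state would be late does not hold: judged by how far the bond changes have come, the transition state is central.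

Past the top, check whether H6 has settled on C8 and what is left of its old bond and of the ring bond: 77% into the stretch of the path in which the bonds change, the electronic energy at B3LYP-D3(BJ)/def2-SVP in the gas phase stands at 42.2 kcal/mol above the minimum at the reactant end of the path; C8-H6 is 1.11 Å long (bond order 0.86), C6-H6 is 1.86 Å long (0.08), C8-C6 is 2.10 Å long (0.16).

How do the three changes sit relative to each other? The calculation gives a midpoint for each. C8-C6 reaches half of its change at 47% of the stretch of the path in which the bonds change. C6-H6 reaches half of its change at 48% of that stretch, and C8-H6 reaches half of its change at 49% of that stretch. On the course of the path, the blind forecast that the path would run in two stages does not hold: along the path the bonds change in one stage. On the sequence of the two bonds to hydrogen, the forecast that C6-H6 would change before C8-H6 along the path stays open: the calculation does not settle it.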